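A: Start from the drawing, `CC(C)(C)/[CH:9]=[CH:8]/[CH2:1][O:7][C:5](C)=[CH2:2]`. C9 carries a tert-butyl group and is doubly bonded to C8. C8 is joined to the methylene C1, and C1 hangs on the ether oxygen O7. On the other side of O7 stands C5, which bears a methyl group and a terminal methylene, C2.

B: And the product?

A: `CC(C)(C)[C@H:9]([CH2:2][C:5](C)=[O:7])[CH:8]=[CH2:1]`. C2-C9 forms and O7-C1 breaks. C5-O7 rises to a double bond, as does C1-C8. C2-C5 drops to a single bond, and so does C8-C9. The six reacting atoms close a ring at the transition state, here in the boat shape.

B: What would one say from the structures alone?

A: A forecaster who saw only the structures expected a single stage through one transition state. It reasoned that the growing carbonyl at C5 and O7 should ease the loosening of the ether bond. The new carbon-carbon bond, it thought, would still be long at the saddle point. The order it expected was therefore O7-C1 before C2-C9. The forecaster judged the transition state to be central.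

B: And the height of the barrier?

A: The forecaster reasoned that the boat shape should cost something over the chair. It thought that the tert-butyl group on the bonding carbon C9 would add to that. Its barrier was expected to lie above that of the unsubstituted ether.

B: Then let us walk the path. Conventions before anything else.

A: For energies, unless something else is named, an energy here is an electronic energy at B3LYP-D3(BJ)/def2-SVP in the gas phase, and a barrier is counted from the minimum at the reactant end of the path. For the bonds, charges are IAO charges and bond orders are Wiberg bond orders in the IAO basis.

B: Where do C2 and C9 stand at the reactant end of the stretch, and is the ether bond still whole there?

A: 2% into the stretch of the path in which the bonds change, the electronic energy at B3LYP-D3(BJ)/def2-SVP in the gas phase stands at 15.8 kcal/mol above the minimum at the reactant end of the path; C2-C9 is 2.76 Å long (bond order 0.03), O7-C1 is 1.48 Å long (0.87).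

B: Next thing to look at is the top. Where does it lie?

A: In the calculation, the transition state lies at 41% of the stretch of the path in which the bonds change. On its character, the blind forecast that the transition state would be central holds: judged by how far the bond changes have come, the transition state is central.

B: How high is it?

A: The path's own summit amounts to a 29.5 kcal/mol barrier in electronic energy above the minimum at the reactant end of the path at B3LYP-D3(BJ)/def2-SVP in the gas phase. A single-point energy on the same geometry yields a 35.4 kcal/mol barrier in electronic energy above the minimum at the reactant end of the path at ωB97M-V/def2-TZVP//B3LYP-D3(BJ)/def2-SVP in the gas phase.

B: Set against the number given beforehand?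

A: The blind forecast of 35.0 kcal/mol for the barrier in electronic energy above the minimum at the reactant end of the path at B3LYP-D3(BJ)/def2-SVP in the gas phase lies 5.5 kcal/mol over the calculated value.

B: Which of the two bonds is further on at the summit?

A: O7-C1 is further along than C2-C9 at the transition state. The midpoints of the two changes can be located as well: O7-C1 is half changed at 35% of the stretch of the path in which the bonds change, and C2-C9 is half changed at 56% of that stretch.

B: The sequence, then.

A: The blind forecast that O7-C1 would change before C2-C9 along the path holds: along the path C2-C9 lags behind O7-C1.

B: Is there any pause between the two changes?

A: As to the form of the path, the forecast that the path would run in one stage holds: the path has a single stage.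

B: Finish at the product end. Look at the same two distances once more.

A: 98% into the stretch of the path in which the bonds change, the electronic energy at B3LYP-D3(BJ)/def2-SVP in the gas phase stands at 1.6 kcal/mol above the minimum at the reactant end of the path; C2-C9 is 1.71 Å long (bond order 0.90), O7-C1 is 2.50 Å long (0.02).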